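Which groups sit on or next to the reacting atoms of `[CH2:3]=[N+:4]=[N-:2].C/[N:1]=[CH:5]/CC(F)F>>C[N:1]1[N:2]=[N:4][CH2:3][C@H:5]1CC(F)F`? On the left stands diazomethane, `[CH2:3]=[N+:4]=[N-:2]`. C3 is a methylene end with two hydrogens, double-bonded to N4, which bears the formal positive charge. N4 is also double-bonded to the terminal N2, which bears the formal negative charge and no other group. Beside it stands the imine `C/[N:1]=[CH:5]/CC(F)F`, with its double bond between N1 and C5. N1 carries a methyl group. C5 carries one hydrogen and a chain: a methylene carbon attached to C5, and beyond it a carbon with two fluorine atoms and one hydrogen.

The step drawn here, read from left to right, is a 1,3-dipolar cycloaddition of a diazo compound to an imine.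

Which bonds change between these labelled atoms? Two bonds form, each linking one molecule to the other. C3-C5 forms between the methylene end of the diazo compound and the imine carbon. N2-N1 forms between the terminal nitrogen and the imine nitrogen. C3-N4 drops to a single bond. C5-N1 drops to a single bond as well. No bond breaks.

What stands on the right? The product `C[N:1]1[N:2]=[N:4][CH2:3][C@H:5]1CC(F)F` holds a new five-membered ring of N1, N2, N4, C3 and C5, and no atom in it bears a formal charge. N1 now bears its methyl group, C5 and N2. C5 bears its hydrogen, the chain, N1 and C3, and is drawn as a stereocentre. C3 is a ring methylene between N4 and C5, and N2 is drawn with a double bond to N4.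

Counted from the separated molecules: electronic energies, gas phase, geometries from B3LYP-D3(BJ)/def2-SVP throughout. At M06-2X/def2-TZVP this step's barrier is 18.4 kcal/mol, at ωB97M-V/def2-TZVP 17.1 kcal/mol: a move by -1.3 kcal/mol. Eight of ten of the 46 steps of its class computed alike show a move between -2.4 kcal/mol and -0.9 kcal/mol, with a median of -1.7 kcal/mol: this step lies inside that span. For a next step of this class computed alike: add the class's median to the barrier at M06-2X/def2-TZVP and allow for 0.8 kcal/mol: in eight of ten or more of these steps the sum lay that near the barrier at ωB97M-V/def2-TZVP. For this step too the sum came within the allowance: 16.7 kcal/mol, 0.4 kcal/mol from its barrier at ωB97M-V/def2-TZVP; with nothing added the two barriers lie 1.3 kcal/mol apart; this step is one of the 46 steps counted.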